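What do the drawn structures show? In `C/[N+:3]([O-:4])=[CH:2]/c1ccccc1F` the carbon C2 carries one hydrogen and the ortho-fluorophenyl ring, N3 carries a methyl group and a formal positive charge, and O4 carries the formal negative charge. In `C[C:5]#[CH:8]` C5 bears a methyl group and C8 bears only a hydrogen. C2-C8 forms and O4-C5 forms, so a five-membered ring closes in `C[N:3]1[O:4][C:5](C)=[CH:8][C@@H:2]1c1ccccc1F`. C2-N3 drops to a single bond, and the triple bond C8-C5 is drawn double in the product.

How high would one put the barrier from the structures alone? The forecaster reasoned that the propyne partner is neither activated nor deactivated toward the oxygen end of the other molecule. It reasoned that the barrier should therefore lie in the ordinary range for unactivated additions of this kind. The methyl group on C5 was expected to cost a small penalty, and the aryl group on C2 was expected to cost next to nothing.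

How much energy would the ring closure release? The forecaster argued that trading two pi bonds for two sigma bonds should release a great deal of energy. It thought that lost conjugation with the arene and a weak nitrogen-oxygen single bond would take some of this back.

A convention is needed at this point: what follows is electronic energy at ωB97M-V/def2-TZVP on geometries from B3LYP-D3(BJ)/def2-SVP in the gas phase wherever nothing else is named, with each barrier counted from the separated molecules. For the saddle point the calculation finds a 15.4 kcal/mol barrier in electronic energy above the separated molecules at ωB97M-V/def2-TZVP//B3LYP-D3(BJ)/def2-SVP in the gas phase. The blind forecast of 16.0 kcal/mol for the barrier in electronic energy above the separated molecules at ωB97M-V/def2-TZVP//B3LYP-D3(BJ)/def2-SVP in the gas phase came out 0.6 kcal/mol too high, which counts as a hit. On the energy of the product side, the blind forecast of -36.0 kcal/mol for the reaction energy in electronic energy between the separate, relaxed molecules of the two sides at ωB97M-V/def2-TZVP//B3LYP-D3(BJ)/def2-SVP in the gas phase came out 12.2 kcal/mol too high.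

What does the kind of energy do to this number? With vibrations at their lowest level included, going from electronic energy to electronic energy with zero-point energy at B3LYP-D3(BJ)/def2-SVP in the gas phase moves the barrier, counted from the separated molecules, by 0.9 kcal/mol, which counts as about the same. The enthalpy of activation is the difference in heat content between the saddle point and the starting molecules, thermal energy included. For that step, going from electronic energy to enthalpy at B3LYP-D3(BJ)/def2-SVP in the gas phase moves the barrier, counted from the separated molecules, by 0.3 kcal/mol, which counts as about the same. Next, going from electronic energy to free energy (harmonic, 1 atm) at B3LYP-D3(BJ)/def2-SVP in the gas phase raises the barrier, counted from the separated molecules, by 12.2 kcal/mol. With the low modes treated separately, the same saddle point has a 28.1 kcal/mol barrier in free energy (low modes after Grimme, 1 atm) above the separated molecules at ωB97M-V/def2-TZVP//B3LYP-D3(BJ)/def2-SVP in the gas phase. At the other standard state the harmonic treatment yields a 25.7 kcal/mol barrier in free energy (harmonic, 1 M) above the separated molecules at ωB97M-V/def2-TZVP//B3LYP-D3(BJ)/def2-SVP in the gas phase.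

What do other levels give on the same geometries? Side by side, on the geometries optimised at B3LYP-D3(BJ)/def2-SVP, the saddle point's and those of the minima on both sides, the barrier in electronic energy above the separated molecules in the gas phase comes to 11.7 kcal/mol at B3LYP-D3(BJ)/def2-SVP, 10.9 kcal/mol at B3LYP-D3(BJ)/6-31G(d), 10.4 kcal/mol at PBE0-D3(BJ)/def2-SVP, 14.3 kcal/mol at PBE0-D3(BJ)/def2-TZVP and 15.4 kcal/mol at ωB97M-V/def2-TZVP. Against the geometry's own level, in electronic energy in the gas phase, the change from B3LYP-D3(BJ)/def2-SVP to PBE0-D3(BJ)/def2-SVP//B3LYP-D3(BJ)/def2-SVP lowers the barrier, counted from the separated molecules, by 1.3 kcal/mol. With the other basis, in electronic energy in the gas phase, the change from B3LYP-D3(BJ)/def2-SVP to PBE0-D3(BJ)/def2-TZVP//B3LYP-D3(BJ)/def2-SVP raises the barrier, counted from the separated molecules, by 2.6 kcal/mol.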